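The bonds to be made and broken are read from the labelled reaction `C[N+:2](C)(C)[N-:5][C:8](=O)[CH:9]1CC1>>C[N:2](C)C.O=[C:8]=[N:5][CH:9]1CC1`: C9-N5 forms, while C9-C8 and N5-N2 break. The step drawn here, read from left to right, is a Curtius-type rearrangement of an N-acyl aminimide, the carbon group passing from the acyl carbon to nitrogen as the tertiary amine leaves. The reactant is neutral overall and carries two opposite formal charges on adjacent atoms. N2 is a tetravalent nitrogen with three methyl groups and the positive charge, and its fourth bond goes to N5, which bears the negative charge. N5 is also bonded to the acyl carbon C8. Besides N5, C8 carries the carbonyl oxygen and C9. C9 is the ring carbon of a three-membered carbocycle, with one hydrogen and two ring methylene neighbours. The step gives two neutral molecules. One is trimethylamine, `C[N:2](C)C`, released from N5 by the loss of N5-N2. The other is cyclopropyl isocyanate, `O=[C:8]=[N:5][CH:9]1CC1`. Its new C9-N5 bond places the ring on nitrogen, and C8-N5 rises to a double bond. C8 now bears two double bonds, one to N5 and one to oxygen. Gas phase, electronic energies, barriers from the reactant at its lowest located minimum; the geometries come from B3LYP-D3(BJ)/def2-SVP. From B3LYP/def2-SVP to B3LYP-D3(BJ)/def2-SVP this step's barrier goes from 35.6 kcal/mol to 37.0 kcal/mol: by +1.4 kcal/mol. The moves of 33 steps computed alike in its class have the median +1.9 kcal/mol; eight of ten moves range from +1.3 kcal/mol to +2.1 kcal/mol: this step lies inside that span. Add the class's median to a barrier at B3LYP/def2-SVP: in eight of ten or more of these steps the sum lay within 0.6 kcal/mol of the barrier at B3LYP-D3(BJ)/def2-SVP; on a next step of the class allow for as much. If nothing is added, this step's barrier at B3LYP/def2-SVP is 1.4 kcal/mol off the one at B3LYP-D3(BJ)/def2-SVP; the median puts the sum at 37.5 kcal/mol, a distance of 0.5 kcal/mol: within the allowance. This step is itself among the 33 steps counted.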